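`C[C:3]1(C)[CH:5]=[CH:1][CH:7]=[CH:2][S:6]1>>C[C:3](C)=[CH:5]/[CH:1]=[CH:7]\[CH:2]=[S:6]`

`COC(OC)[C:5]1=[CH:1][CH:7]=[CH:2][S:6][C:3]1(C)C>>COC(OC)[C:5](/[CH:1]=[CH:7]\[CH:2]=[S:6])=[C:3](C)C`

The two reactions shown share their class: either one, taken from left to right as drawn, is a six-electron ring opening of a 2H-thiopyran, in which the bond from sulfur to the saturated ring carbon breaks, to an open-chain thiocarbonyl compound with a cis middle double bond.

Single change between the two structures: the hydrogen on C5 in the hydrogen member is a dimethoxymethyl group in the dimethoxymethyl member. On the left-hand side, each member is a six-membered ring containing one sulfur. Going round, its atoms are S6, C3, C5, C1, C7 and C2, with double bonds at C5-C1 and C7-C2. On the right-hand side, each member is an open chain, with C3 at one end and the thiocarbonyl group C2-S6 at the other. The bond changes are the same in both members, so I note them once. S6-C3 breaks, and that opens the ring. S6-C2 rises to a double bond. C3-C5 rises to a double bond. C1-C7 rises to a double bond. C5-C1 drops to a single bond. C7-C2 drops to a single bond. Now the group: on both sides of the dimethoxymethyl member it sits directly on C5, an atom with two changing bonds, C5-C1 and C3-C5. C5 is also the neighbour of C3, the carbon end of the broken bond. The two methoxy groups are one bond further off from C5.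

Either member's reaction energy is a difference between the reactant and the product, each at its lowest located minimum: right-hand side less left-hand side; neither the kind of energy nor the level changes: each number is an electronic reaction energy at B3LYP-D3(BJ)/def2-SVP; reaction energies are ranked with their signs, the more negative being the lower, and not ranked at 1.0 kcal/mol or less apart; the structures of reactants and products were optimised once, in the gas phase, and both media use them.

Taken in the gas phase, the reaction energy is 10.9 kcal/mol in the hydrogen member's case and 19.2 kcal/mol in the dimethoxymethyl member's, so that the hydrogen member lies 8.3 kcal/mol lower.

In a conductor-like polarizable continuum model of acetonitrile the hydrogen member shows a reaction energy of 8.2 kcal/mol, the dimethoxymethyl member one of 17.3 kcal/mol: a difference of 9.1 kcal/mol, and the hydrogen member lies lower.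

The dimethoxymethyl member's reaction energy less the hydrogen member's equals the energy of an exchange on paper, in which the dimethoxymethyl member's reaction runs forwards and the hydrogen member's backwards.

Between the gas phase and the conductor-like model of acetonitrile the shifts in reaction energy are -2.7 kcal/mol for the hydrogen member, -1.9 kcal/mol for the dimethoxymethyl member; the difference was +8.3 kcal/mol and becomes +9.1 kcal/mol: a change of 0.8 kcal/mol.

In this class, where 222 pairs of 205 reactions are counted, one reaction energy shifts by 1.5 kcal/mol and a pair's difference by 0.6 kcal/mol (median sizes); in eight pairs out of ten the difference changes by 1.3 kcal/mol at most; 181 pairs can be ranked in the gas phase, and in the conductor-like model of acetonitrile the ranking is unchanged in 173, reversed in none and lost, as too close, in 8; that count includes this pair.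

For a pair of the class that was not counted, no correction is applied: the difference in the gas phase is taken over in the conductor-like model of acetonitrile, and eight times out of ten that misses by 1.3 kcal/mol or less; of the 181 ranked pairs the ranking survives in 173; for a single reaction energy the median shift is 1.5 kcal/mol, two times the difference's 0.6 kcal/mol or more; what is measured is the change of medium, not the error of the continuum model.

Carried over unchanged, this pair's difference would be off by 0.8 kcal/mol, within the 1.3 kcal/mol allowed; the ranking is the same both times: the hydrogen member lies lower in the gas phase and in the conductor-like model of acetonitrile.

How often such an estimate holds was counted on some computed cases of the class; for further cases it may hold less often.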